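Student: How high is the barrier of this step, and from where should I count it?

Tutor: Begin with the drawing: `COC(=O)[C:4](OC(C)=O)=[CH2:7].FC(F)(F)[C:5](=[O:9])[O:6][OH:3]>>COC(=O)[C@:4]1(OC(C)=O)[CH2:7][O:3]1.FC(F)(F)[C:5]([OH:9])=[O:6]`. In the first molecule C4 carries an ester group and an acetoxy group, and it is double-bonded to C7, a methylene end. In the second molecule C5 carries the trifluoromethyl group and the carbonyl oxygen O9. C5 is also joined to O6, and O6 is joined to O3, which bears H3. Comparing the two sides, C7-O3, C4-O3 and H3-O9 form, while O3-O6 and O3-H3 break. C7-C4 drops to a single bond, C5-O9 drops to a single bond, and O6-C5 rises to a double bond. The step drawn here, read from left to right, is an epoxidation of an alkene by a peracid (the Prilezhaev reaction).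

From the structures one would expect the ester on C4 to slow the oxygen transfer. The forecaster reasoned that the acetoxy group should partly offset this. The forecaster reasoned that the trifluoromethyl group should make the peroxide oxygen strongly electrophilic and should lower the barrier. The forecaster reasoned that losing a weak oxygen-oxygen bond and gaining two strong carbon-oxygen bonds should make the step strongly exothermic.

Now let us fix the convention: energies are given in electronic energy at ωB97M-V/def2-TZVP//B3LYP-D3(BJ)/def2-SVP in the gas phase and a barrier is counted from the separated molecules, unless something else is named. On that count the calculation finds a barrier of 21.5 kcal/mol at ωB97M-V/def2-TZVP//B3LYP-D3(BJ)/def2-SVP in the gas phase, in electronic energy, above the separated molecules. The blind forecast of 15.0 kcal/mol for the barrier in electronic energy above the separated molecules at ωB97M-V/def2-TZVP//B3LYP-D3(BJ)/def2-SVP in the gas phase came out 6.5 kcal/mol too low.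

A second starting point is the minimum where the two partners sit as a complex. That start gives a barrier of 31.7 kcal/mol at ωB97M-V/def2-TZVP//B3LYP-D3(BJ)/def2-SVP in the gas phase, in electronic energy, above the complex of the two partners.

Now keep the geometries and change only the method of the energy. The barrier in electronic energy above the separated molecules in the gas phase, always with the saddle point and the minima on both sides as optimised at B3LYP-D3(BJ)/def2-SVP, comes to 8.8 kcal/mol at B3LYP-D3(BJ)/def2-SVP, 7.7 kcal/mol at B3LYP-D3(BJ)/6-31G(d), 12.8 kcal/mol at PBE0-D3(BJ)/def2-SVP, 15.1 kcal/mol at PBE0-D3(BJ)/def2-TZVP and 21.5 kcal/mol at ωB97M-V/def2-TZVP. Take the entries one at a time. Set against B3LYP-D3(BJ)/def2-SVP, B3LYP-D3(BJ)/6-31G(d)//B3LYP-D3(BJ)/def2-SVP lowers the barrier, counted from the separated molecules, by 1.1 kcal/mol; both barriers are in electronic energy in the gas phase. Going on along that row, set against B3LYP-D3(BJ)/def2-SVP, PBE0-D3(BJ)/def2-SVP//B3LYP-D3(BJ)/def2-SVP raises the barrier, counted from the separated molecules, by 4.0 kcal/mol; both barriers are in electronic energy in the gas phase. One entry further, set against B3LYP-D3(BJ)/def2-SVP, PBE0-D3(BJ)/def2-TZVP//B3LYP-D3(BJ)/def2-SVP raises the barrier, counted from the separated molecules, by 6.3 kcal/mol; both barriers are in electronic energy in the gas phase.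

That leaves the place where the step leads. The path has a reaction energy of -51.9 kcal/mol at B3LYP-D3(BJ)/def2-SVP in the gas phase, in electronic energy, between the minima at the two ends of the path. The step shows a reaction energy of -54.5 kcal/mol at ωB97M-V/def2-TZVP//B3LYP-D3(BJ)/def2-SVP in the gas phase, in electronic energy, between the minima at the two ends of the path. The calculation reports a reaction energy of -53.1 kcal/mol at ωB97M-V/def2-TZVP//B3LYP-D3(BJ)/def2-SVP in the gas phase, in electronic energy, between the separate, relaxed molecules of the two sides. The blind forecast of -50.0 kcal/mol for the reaction energy in electronic energy between the separate, relaxed molecules of the two sides at ωB97M-V/def2-TZVP//B3LYP-D3(BJ)/def2-SVP in the gas phase came out 3.1 kcal/mol too high.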